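What the forecaster could see were the structures, the bonds that change, the level and the medium. What it could not see was any number of the calculation. The step as drawn is `N#Cc1ccc([C:2]2=[CH:1][CH:4]=[CH:9][CH2:5][S:6]2)cc1>>N#Cc1ccc([C:2](/[CH:1]=[CH:4]\[CH:9]=[CH2:5])=[S:6])cc1`. As drawn, from left to right, this step is a six-electron ring opening of a 2H-thiopyran, in which the bond from sulfur to the saturated ring carbon breaks, to an open-chain thiocarbonyl compound with a cis middle double bond.

The reactant holds a six-membered ring with one sulfur atom. S6 is bonded to C2 and to the methylene carbon C5. C2 also bears a benzene ring with a cyano group at its para position. Read off the drawing, the S6-C5 bond breaks. S6-C2 rises to a double bond. C5-C9 and C4-C1 each rise to a double bond as well, while C9-C4 and C1-C2 each drop to a single bond. The product is an open chain with a methylene group at C5 and a carbon-sulfur double bond at C2.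

How high should the barrier be? The forecaster reasoned that the longer and softer carbon-sulfur bond would be easier to stretch than the carbon-oxygen bond of the oxygen analogue. It argued that the weak carbon-sulfur pi bond would give less compensation as it formed. The forecaster concluded that the barrier should lie somewhat above the oxygen case.

How long should the breaking bond be at the transition state? The forecaster reasoned that a sulfur-carbon bond was already long at rest. It expected that this bond would have to stretch appreciably before the pi system committed.

Where should the transition state lie on the path? The forecaster pictured a synchronous reorganization of the ring. It assumed that the step would not be strongly exergonic. The forecaster concluded that the transition state should be central, neither early nor late.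

Now the calculation, beginning with the height of the climb. Unless the sentence names something else, read every energy as free energy (low modes after Grimme, 1 M) at ωB97M-V/def2-TZVP on geometries from B3LYP-D3(BJ)/def2-SVP in the gas phase and every barrier as measured from the reactant at its lowest located minimum. For this opening of the ring, the calculation gives a barrier of 32.6 kcal/mol at ωB97M-V/def2-TZVP//B3LYP-D3(BJ)/def2-SVP in the gas phase, in free energy (low modes after Grimme, 1 M), above the reactant at its lowest located minimum. The blind forecast of 26.0 kcal/mol for the barrier in free energy (low modes after Grimme, 1 M) above the reactant at its lowest located minimum at ωB97M-V/def2-TZVP//B3LYP-D3(BJ)/def2-SVP in the gas phase turned out 6.6 kcal/mol too low.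

What lies at the far end of the path? The open-chain thiocarbonyl compound stands at a reaction energy of 19.5 kcal/mol at ωB97M-V/def2-TZVP//B3LYP-D3(BJ)/def2-SVP in the gas phase, in free energy (low modes after Grimme, 1 M), between the reactant and the product, each at its lowest located minimum. Between the two ends, the path runs in one stage.

The bond that breaks is next. The optimised structures show an S6-C5 distance of 1.83 Å at the reactant end of the path and an S6-C5 distance of 2.61 Å at the transition state. The forecast of 2.35 Å for S6-C5 turned out 0.26 Å too short.

The remaining question is the look of the transition state, and it calls for charges and bond orders. Charges are IAO charges and bond orders are Wiberg bond orders in the IAO basis, at B3LYP-D3(BJ)/def2-SVP. Charge comes next, at the two ends of the breaking bond. The sulfur atom carries a charge of 0.17 e on S6 at the reactant end of the path and a charge of -0.06 e on S6 at the transition state. The methylene carbon carries a charge of -0.32 e on C5 at the reactant end of the path and a charge of -0.20 e on C5 at the transition state. The bond that breaks shows an S6-C5 bond order of 0.30, and S6-C5 has covered 75% of the way to its product bond order. The saddle point also has an S6-C2 bond order of 1.50, a C5-C9 bond order of 1.58 and a C4-C1 bond order of 1.49. The remaining two carbon-carbon bonds of the ring show a C9-C4 bond order of 1.32 and a C1-C2 bond order of 1.30. The blind forecast that the transition state would be central does not hold: the transition state is late.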